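Take `Br[C:8]#[N+:2][O-:6].C/[N:9]=[CH:1]/CCC#N>>C[N:9]1[C:8](Br)=[N:2][O:6][C@@H:1]1CCC#N` and look for the bonds to make: C8-N9 and O6-C1 are the two new ones. On the left, C8 carries the bromine and is joined to N2, which carries O6. In the other molecule, N9 carries the methyl group, and C1 carries a hydrogen and the chain that ends in the cyano group. No atom leaves either molecule: everything drawn on the left turns up on the right. C8-N2 drops to a double bond, and N9-C1 drops to a single bond. The bromine stays on C8 and the chain stays on C1. In the product, N9, C8, N2, O6 and C1 make a five-membered ring.

As drawn, from left to right, this step is a 1,3-dipolar cycloaddition of a nitrile oxide to an imine.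

At the saddle point the reacting atoms form a ring of five atoms. That saddle point and the minima on both sides were optimised at B3LYP-D3(BJ)/def2-SVP, in the gas phase. The other levels are single points on those structures. How high is the climb from the two separate molecules? If I copy that barrier into my notebook, which level name has to stand beside it? And what happens to the reaction energy when the level changes?

Unless something else is named, barriers are counted from the separated molecules and given in electronic energy, in the gas phase, at B3LYP-D3(BJ)/def2-SVP. For this step the calculation arrives at a 4.1 kcal/mol barrier in electronic energy above the separated molecules at B3LYP-D3(BJ)/def2-SVP in the gas phase. Now the same structures at the other levels. The first single point comes to a 9.0 kcal/mol barrier in electronic energy above the separated molecules at B3LYP/6-31G(d)//B3LYP-D3(BJ)/def2-SVP in the gas phase. The second single point comes to a 10.5 kcal/mol barrier in electronic energy above the separated molecules at ωB97X-D/def2-TZVP//B3LYP-D3(BJ)/def2-SVP in the gas phase.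

What about the other end of the step, the product against the starting pair? The optimisation level itself gives a reaction energy of -48.5 kcal/mol in electronic energy between the separate, relaxed molecules of the two sides at B3LYP-D3(BJ)/def2-SVP in the gas phase. The first single point brings a reaction energy of -43.8 kcal/mol in electronic energy between the separate, relaxed molecules of the two sides at B3LYP/6-31G(d)//B3LYP-D3(BJ)/def2-SVP in the gas phase. The second single point brings a reaction energy of -49.3 kcal/mol in electronic energy between the separate, relaxed molecules of the two sides at ωB97X-D/def2-TZVP//B3LYP-D3(BJ)/def2-SVP in the gas phase.

Back to the barrier, then, and to what each change of level does to the number in the notebook. Going from B3LYP-D3(BJ)/def2-SVP to B3LYP/6-31G(d)//B3LYP-D3(BJ)/def2-SVP, in electronic energy in the gas phase, raises the barrier, counted from the separated molecules, by 4.9 kcal/mol. For the second single point, going from B3LYP-D3(BJ)/def2-SVP to ωB97X-D/def2-TZVP//B3LYP-D3(BJ)/def2-SVP, in electronic energy in the gas phase, raises the barrier, counted from the separated molecules, by 6.4 kcal/mol.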